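`o1[cH:3][cH:7][cH:2][cH:6]1.O=C/[CH:1]=[CH:9]/C(F)(F)F`

Notes to self on the furan cycloaddition. The ring in which the bonds change runs C1, C3, C7, C2, C6, C9 and back to C1: at the saddle point the reacting atoms form a ring of six atoms, and the shape is endo, with the aldehyde carbonyl group s-cis to the C1-C9 double bond. The whole step is `o1[cH:3][cH:7][cH:2][cH:6]1.O=C/[CH:1]=[CH:9]/C(F)(F)F>>O=C[C@H:1]1[C@@H:3]2O[C@@H:6]([CH:2]=[CH:7]2)[C@@H:9]1C(F)(F)F`.

Reading the partners as drawn. The five-membered ring `o1[cH:3][cH:7][cH:2][cH:6]1` brings four carbons, with C3 and C6 each sitting next to the ring oxygen and C7 and C2 between them. The other partner `O=C/[CH:1]=[CH:9]/C(F)(F)F` brings C1, which carries the aldehyde group, and C9, which carries the trifluoromethyl group. In the product `O=C[C@H:1]1[C@@H:3]2O[C@@H:6]([CH:2]=[CH:7]2)[C@@H:9]1C(F)(F)F` two bonds are new: C3-C1 forms and C6-C9 forms. C7-C2 rises to a double bond. C3-C7 drops to a single bond, C2-C6 drops to a single bond, and C1-C9 drops to a single bond. The oxygen stays bonded to C3 and C6 and ends up as the bridge of the bicyclic product.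

The saddle point and the minima on both sides were optimised at B3LYP-D3(BJ)/def2-SVP in the gas phase. Every other level below is a single point on those geometries. Convention for these notes: unless something else is named, an energy here is an electronic energy at B3LYP-D3(BJ)/def2-SVP in the gas phase, and a barrier is counted from the separated molecules.

Questions to keep open. How high is the barrier at the geometry's own level? By how much does the number differ when the energy is taken at each of the other four levels, and in which direction?

Shifts come before absolute values, going through the levels by name. Starting with the level that shares its name stem with the geometry's own: set against B3LYP-D3(BJ)/def2-SVP, B3LYP/6-31G(d)//B3LYP-D3(BJ)/def2-SVP raises the barrier, counted from the separated molecules, by 8.4 kcal/mol, both in electronic energy in the gas phase. For the next family, with its first basis set, set against B3LYP-D3(BJ)/def2-SVP, M06-2X/6-311+G(d,p)//B3LYP-D3(BJ)/def2-SVP raises the barrier, counted from the separated molecules, by 2.2 kcal/mol, both in electronic energy in the gas phase. With its second basis set, set against B3LYP-D3(BJ)/def2-SVP, M06-2X/def2-TZVP//B3LYP-D3(BJ)/def2-SVP raises the barrier, counted from the separated molecules, by 4.8 kcal/mol, both in electronic energy in the gas phase. For the remaining level, set against B3LYP-D3(BJ)/def2-SVP, PBE0-D3(BJ)/def2-SVP//B3LYP-D3(BJ)/def2-SVP lowers the barrier, counted from the separated molecules, by 3.5 kcal/mol, both in electronic energy in the gas phase.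

Now the barriers themselves, same order. The reference point is a barrier in electronic energy above the separated molecules at B3LYP-D3(BJ)/def2-SVP in the gas phase that comes to 10.0 kcal/mol. The single points then give a barrier in electronic energy above the separated molecules at B3LYP/6-31G(d)//B3LYP-D3(BJ)/def2-SVP in the gas phase that comes to 18.3 kcal/mol. Next in line is a barrier in electronic energy above the separated molecules at M06-2X/6-311+G(d,p)//B3LYP-D3(BJ)/def2-SVP in the gas phase that comes to 12.2 kcal/mol. After that comes a barrier in electronic energy above the separated molecules at M06-2X/def2-TZVP//B3LYP-D3(BJ)/def2-SVP in the gas phase that comes to 14.7 kcal/mol. The list closes with a barrier in electronic energy above the separated molecules at PBE0-D3(BJ)/def2-SVP//B3LYP-D3(BJ)/def2-SVP in the gas phase that comes to 6.5 kcal/mol.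

Reaction energies get their own paragraph, same order again. What does each level say about the product side? The geometry's own level has a -11.2 kcal/mol reaction energy in electronic energy between the separate, relaxed molecules of the two sides at B3LYP-D3(BJ)/def2-SVP in the gas phase. The computed value for the next entry is a -4.1 kcal/mol reaction energy in electronic energy between the separate, relaxed molecules of the two sides at B3LYP/6-31G(d)//B3LYP-D3(BJ)/def2-SVP in the gas phase. Then there is a -15.0 kcal/mol reaction energy in electronic energy between the separate, relaxed molecules of the two sides at M06-2X/6-311+G(d,p)//B3LYP-D3(BJ)/def2-SVP in the gas phase. The fourth entry is a -12.0 kcal/mol reaction energy in electronic energy between the separate, relaxed molecules of the two sides at M06-2X/def2-TZVP//B3LYP-D3(BJ)/def2-SVP in the gas phase. The fifth is a -20.5 kcal/mol reaction energy in electronic energy between the separate, relaxed molecules of the two sides at PBE0-D3(BJ)/def2-SVP//B3LYP-D3(BJ)/def2-SVP in the gas phase.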